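Let us start with what the drawing gives us. The reactant is `N/[CH:2]=[CH:3]/C[NH:9][CH:6]=O`: an amino group sits on C2, C2 is double-bonded to C3, C3 carries a methylene group, and that methylene is attached to N9. N9 bears one hydrogen and the formyl carbon C6, which has its oxygen and its own hydrogen.

Now we look across the arrow at `N[CH:2]([CH:6]=O)[CH:3]1C[NH:9]1`. The formyl group has left nitrogen and sits on carbon. We can name the changes one by one. N9-C6 breaks. C6-C2 forms. N9-C3 forms, and as N9 is already tied to C3 through the methylene, a three-membered ring of C3, the methylene carbon and N9 closes in the product. C2-C3 drops to a single bond.

At the saddle point the reacting atoms C2, C3, N9 and C6 form a ring of four atoms. The geometries of this saddle point and of the minima on either side of it come from B3LYP-D3(BJ)/def2-SVP, and the other levels are single points on them.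

Two questions go on the board. How high is the barrier for this step? And by how much does the number differ when we take it to each of the other levels?

We need a convention before any energy: barriers are counted from the minimum at the reactant end of the path; unless something else is named they are given in electronic energy, in the gas phase, at B3LYP-D3(BJ)/def2-SVP.

We begin with the shifts, and we keep the basis set for the moment. Here, in electronic energy in the gas phase, the change from B3LYP-D3(BJ)/def2-SVP to B3LYP/def2-SVP//B3LYP-D3(BJ)/def2-SVP raises the barrier, counted from the minimum at the reactant end of the path, by 1.2 kcal/mol. Then we turn to the remaining level, where in electronic energy in the gas phase, the change from B3LYP-D3(BJ)/def2-SVP to M06-2X/def2-TZVP//B3LYP-D3(BJ)/def2-SVP lowers the barrier, counted from the minimum at the reactant end of the path, by 1.8 kcal/mol.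

Now the barriers themselves, in that order of levels. For the geometry's own level the calculation finds an 80.5 kcal/mol barrier in electronic energy above the minimum at the reactant end of the path at B3LYP-D3(BJ)/def2-SVP in the gas phase. Next on the board we write an 81.7 kcal/mol barrier in electronic energy above the minimum at the reactant end of the path at B3LYP/def2-SVP//B3LYP-D3(BJ)/def2-SVP in the gas phase. Beside it we put a 78.6 kcal/mol barrier in electronic energy above the minimum at the reactant end of the path at M06-2X/def2-TZVP//B3LYP-D3(BJ)/def2-SVP in the gas phase.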